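In `C1CC[CH:4]=[N+:3]([O-:2])C1.C/[CH:5]=[CH:9]\OC(F)(F)F>>C[C@@H:5]1[C@H:4]2CCCC[N:3]2[O:2][C@@H:9]1OC(F)(F)F`, C4 carries one hydrogen and a ring methylene group and is double-bonded to N3, which bears a formal positive charge, the formally negative O2 and another ring methylene group. In the alkene, C5 carries a methyl group and C9 a trifluoromethoxy group, and these two groups stand cis across the C5-C9 double bond. As drawn, from left to right, this step is a 1,3-dipolar cycloaddition of a nitrone to an alkene. The new bonds are C4-C5 and O2-C9. They close a five-membered ring of C4, C5, C9, O2 and N3 onto the six-membered ring that holds N3 and C4. C4-N3 and C5-C9 each drop to a single bond. The transition state treated here is the exo one.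

The forecaster reasoned that the trifluoromethoxy group would withdraw electrons and leave the alkene less activated than a simple ether would. It also thought that the methyl group on C5 would add to the barrier, and it expected a barrier somewhat above that of a simple terminal partner. The forecaster reasoned that two pi bonds would be traded for two sigma bonds, and it expected a clearly downhill step. That release should be somewhat less than a terminal alkene would give.

Unless something else is named, barriers are counted from the separated molecules and given in electronic energy, in the gas phase, at ωB97M-V/def2-TZVP//B3LYP-D3(BJ)/def2-SVP. The calculation places the saddle point at a barrier of 14.9 kcal/mol above the separated molecules, in electronic energy at ωB97M-V/def2-TZVP//B3LYP-D3(BJ)/def2-SVP in the gas phase. On the height of that saddle point, the blind forecast of 16.0 kcal/mol for the barrier in electronic energy above the separated molecules at ωB97M-V/def2-TZVP//B3LYP-D3(BJ)/def2-SVP in the gas phase proved 1.1 kcal/mol too high, which counts as a hit.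

The two partners also form a complex, which is the minimum at the reactant end of the path. From this second starting point the step shows a barrier of 23.0 kcal/mol above the complex of the two partners, in electronic energy at ωB97M-V/def2-TZVP//B3LYP-D3(BJ)/def2-SVP in the gas phase. Counted from the complex of the two partners the barrier in electronic energy at B3LYP-D3(BJ)/def2-SVP in the gas phase is 11.3 kcal/mol higher than counted from the separated molecules. One caution: in a basis of this size each partner borrows the other's basis functions once the two are close, which lowers the complex and the transition state by a few kcal/mol against the separated molecules (basis-set superposition).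

The next question concerns the level of theory, with the geometries held fixed. One set of structures, the saddle point and the minima on both sides as optimised at B3LYP-D3(BJ)/def2-SVP, gives a barrier in electronic energy above the separated molecules in the gas phase of 9.8 kcal/mol at B3LYP-D3(BJ)/def2-SVP, 15.4 kcal/mol at B3LYP-D3(BJ)/def2-TZVP, 12.1 kcal/mol at ωB97X-D/def2-SVP and 14.9 kcal/mol at ωB97M-V/def2-TZVP. Within one functional, from B3LYP-D3(BJ)/def2-SVP to B3LYP-D3(BJ)/def2-TZVP//B3LYP-D3(BJ)/def2-SVP the barrier, counted from the separated molecules, rises by 5.6 kcal/mol; both barriers are in electronic energy in the gas phase. Likewise, from B3LYP-D3(BJ)/def2-SVP to ωB97X-D/def2-SVP//B3LYP-D3(BJ)/def2-SVP the barrier, counted from the separated molecules, rises by 2.3 kcal/mol; both barriers are in electronic energy in the gas phase.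

The step leads to the bicyclic product `C[C@H]1[C@@H](OC(F)(F)F)ON2CCCC[C@H]12`. The path has a -29.1 kcal/mol reaction energy between the minima at the two ends of the path, in electronic energy at ωB97M-V/def2-TZVP//B3LYP-D3(BJ)/def2-SVP in the gas phase. The same path shows a -21.4 kcal/mol reaction energy between the minima at the two ends of the path, in electronic energy at B3LYP-D3(BJ)/def2-SVP in the gas phase. The two sides have a -41.0 kcal/mol reaction energy between the separate, relaxed molecules of the two sides, in electronic energy at ωB97M-V/def2-TZVP//B3LYP-D3(BJ)/def2-SVP in the gas phase. The blind forecast of -28.0 kcal/mol for the reaction energy in electronic energy between the separate, relaxed molecules of the two sides at ωB97M-V/def2-TZVP//B3LYP-D3(BJ)/def2-SVP in the gas phase proved 13.0 kcal/mol too high.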